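Take the drawing: `S(=O)(=O)(c1[c:4](nc2cc(Br)ccc2n1)[Cl:2])C.[c:6]1(ccccc1)[O-:5]>>S(=O)(=O)(c1[c:4](nc2c(n1)ccc(Br)c2)[O:5][c:6]1ccccc1)C.[Cl-:2]`. As drawn, C4-O5 forms and C4-Cl2 breaks. The forecaster thought first of C4, which it judged strongly activated. What in the structures could justify that? It reasoned that the ring nitrogen next to C4 could take up negative charge. The forecaster argued that the methylsulfonyl group on the neighbouring ring carbon should stabilise that charge through its inductive pull. It assumed that the fused benzo ring with its bromine would add further delocalisation. The forecaster judged phenoxide a delocalised, weakly basic nucleophile and chloride a good leaving group.

What happens here is an attack by an anion at an aromatic carbon that carries a halogen.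

What has to be known next is how high the barrier is and how long the two changing bonds are at the saddle point. What then of the barrier? The forecaster reasoned that in the gas phase the two partners should be strongly bound to each other. It reasoned that the barrier would measure only the reorganisation within that bound pair. The forecaster thought that lost electrostatic contact and a disturbed ring would cost energy. It concluded that the strong activation and the very exothermic character should offset much of that cost.

And the lengths? The forecaster pictured C4-O5 as substantially formed and expected it to be clearly longer than a normal single bond. The forecaster expected C4-Cl2 to be stretched only moderately because the ring should absorb the charge and the carbon should be pyramidal.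

Each of these claims needs a number, and each number needs a stated origin. The source of both energies and geometries is OrbMol v2, a neural network potential. The measure is gas-phase electronic energy, from the complex of both partners.

What energy is at stake across the whole step? The calculation reports a -26.2 kcal/mol reaction energy between the minima at either end, where the products lie together as one complex. How high is the saddle point? The climb comes out as a barrier of 7.7 kcal/mol. The blind forecast of 7.0 kcal/mol for the barrier came out 0.7 kcal/mol too low. Only one starting conformer and arrangement of the partners was followed.

How far has each bond changed at the transition state? GFN2-xTB yielded charges and Wiberg bond orders. The computed structure shows a C4-O5 bond order of 0.45 in the transition structure, a C4-Cl2 bond order of 0.91 and a C6-O5 bond order of 1.17.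

Distances are the other measure, and each needs a reference. For the forming bond the reference is the product. The product has C4-O5 at 1.34 Å at the product end of the path, and the saddle point has C4-O5 at 1.83 Å at the transition state. The forecast of 1.90 Å for C4-O5 ended up 0.07 Å too long.

For the breaking bond the reference is the reactant. The reactant has C4-Cl2 measuring 1.73 Å in the path's first minimum, and the saddle point has C4-Cl2 at 1.78 Å at the saddle. The forecast of 1.95 Å for C4-Cl2 proved 0.17 Å too long. The potential imitates ωB97M-V/def2-TZVPD. To agree with DFT on steps of this kind, the energy of the saddle point was lowered by three tenths of a kcal/mol.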